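`FC(F)(F)[C:8]([C@@H:6](F)[CH2:7][CH:3]=[CH2:2])=[CH2:5]`

Look at the drawing first. C6 carries a fluorine and sits between C7, a plain methylene, and C8. C8 carries the trifluoromethyl group and the methylene end C5. At the far end of the chain, C3 is doubly bonded to the methylene end C2. The step as drawn is `FC(F)(F)[C:8]([C@@H:6](F)[CH2:7][CH:3]=[CH2:2])=[CH2:5]>>FC(F)(F)/[C:8](=[CH:6]/F)[CH2:5][CH2:2][CH:3]=[CH2:7]`. The step drawn here, read from left to right, is a Cope rearrangement.

C2-C5 forms and C7-C6 breaks. C3-C7 and C6-C8 rise to double bonds, while C2-C3 and C8-C5 drop to single bonds. On the product side, C6 still has its fluorine and C8 still has the trifluoromethyl group. At the transition state the reacting atoms form a ring of six atoms, a boat.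

The forecaster reasoned that the fluorine on C6 would weaken C7-C6 and help it break. It reasoned that C7-C6 would then change before C2-C5. The trifluoromethyl group on C8 was thought to push the same way, toward a stretched transition state. The forecaster expected one transition state and no intermediate on a path of one stage. The forecaster expected the product to be modestly favoured and concluded that the transition state would be central. For the height of the barrier, the boat shape should cost extra energy and the fluorine should take a little of that away again.

To follow the path in numbers, note that unless something else is named, an energy here is an electronic energy at B3LYP-D3(BJ)/def2-SVP in the gas phase and a barrier is counted from the minimum at the reactant end of the path. Bond orders are Wiberg bond orders in the IAO basis. Keep an eye on C2-C5 and C7-C6. 27% of the way along the stretch of the path in which the bonds change, the electronic energy at B3LYP-D3(BJ)/def2-SVP in the gas phase lies 32.4 kcal/mol above the minimum at the reactant end of the path; C2-C5 measures 2.37 Å (bond order 0.17), C7-C6 measures 1.91 Å (0.72).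

Where does the transition state lie? The transition state lies at 49% of the stretch of the path in which the bonds change. The blind forecast that the transition state would be central holds: early or late is judged here by the bond orders: on average the two forming and breaking bonds have come 49% of their way at the transition state (early under 40%, late over 60%), which makes it central; the place on the way, in per cent of the stretch, is a second measure.

How high is the climb? One figure is a barrier of 46.0 kcal/mol at ωB97M-V/def2-TZVP//B3LYP-D3(BJ)/def2-SVP in the gas phase, in electronic energy, above the minimum at the reactant end of the path. The other is a barrier of 39.1 kcal/mol at B3LYP-D3(BJ)/def2-SVP in the gas phase, in electronic energy, above the minimum at the reactant end of the path. The blind forecast of 37.0 kcal/mol for the barrier in electronic energy above the minimum at the reactant end of the path at B3LYP-D3(BJ)/def2-SVP in the gas phase proved 2.1 kcal/mol too low.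

Do C2-C5 and C7-C6 change together or one after the other? C2-C5 has made half of its change by 54% of the stretch of the path in which the bonds change, and C7-C6 has made half of its change by 45% of that stretch. The blind forecast that C7-C6 would change before C2-C5 along the path has the numbers leaning in its favour: they put C7-C6 ahead, though not by enough on every measure for a firm call. For the course of the path, the forecast that the path would run in one stage holds: the path runs in one stage.

Now go past the top and look at C2-C5 and C7-C6 again. 75% of the way along the stretch of the path in which the bonds change, the electronic energy at B3LYP-D3(BJ)/def2-SVP in the gas phase lies 29.3 kcal/mol above the minimum at the reactant end of the path; C2-C5 measures 1.91 Å (bond order 0.77), C7-C6 measures 2.40 Å (0.13). The path goes on beyond the point at 75% of that stretch: the energy there is still 29.3 kcal/mol above the minimum at the product end of the path. The calculation gives a 0.0 kcal/mol reaction energy at B3LYP-D3(BJ)/def2-SVP in the gas phase, in electronic energy, between the minima at the two ends of the path.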